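`[Rh+2:1]<-1<-2<-3<-4(<-[n:6]5c(-c6cccnc6)cccc5-c5scc[cH:5]5)([O:3]C(C(C)(C)C)=[O:2])<-[c-]5(C)[c]1([c]4(C)[c]2(C)[c]53C)C`

The organic partner is a pyridine bearing a thiophene on one flank and a further pyridine ring on the other, and it sits on Rh1 through N6. The step reads: `[Rh+2:1]<-1<-2<-3<-4(<-[n:6]5c(-c6cccnc6)cccc5-c5scc[cH:5]5)([O:3]C(C(C)(C)C)=[O:2])<-[c-]5(C)[c]1([c]4(C)[c]2(C)[c]53C)C>>[Rh+2:1]<-1<-2<-3<-4<-5([c:5]6c(-c7[n:6]5c(-c5cnccc5)ccc7)scc6)(<-[O:3]=C([OH:2])C(C)(C)C)<-[c]5([c]4([c]3([c]1([c-]52C)C)C)C)C`

What happens here is a carbon-hydrogen cleavage at rhodium in which a bound carboxylate takes the hydrogen. In the drawing Rh1-C5 and H5-O2 form while C5-H5 breaks. A neural network potential named OrbMol v2 gave both geometries and energies. An arrow in the drawing shows a ligand atom that lends electrons to the metal, and neighbouring carbons with arrows are held side-on as one unit. In the starting complex Rh1 holds pentamethylcyclopentadienyl and pivalate. Of the pivalate, O3 is the oxygen on the metal and O2 the carbonyl oxygen facing outward, while C5 is the thiophene carbon beside the one joined to the pyridine. This is one step of the cycle, from a complex taken as already formed. Opening the carboxylate chelate comes before this step and is not in the barrier. The system holds one positive charge overall, with no counterion. In the product the pivalic acid stays on the metal through O3, and a new ring runs from Rh1 through N6 and the linked pyridine and thiophene carbons to C5.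

The drawing leaves several matters open. How far does C5 stand from the metal before the hydrogen moves? At the start C5 is within reach of Rh1, a contact that is not drawn. How does the metal-carbon contact develop across the step? Rh1-C5 is 2.22 Å in the transition structure, against 2.58 Å at the start and 2.03 Å at the end. Where is the hydrogen at the saddle point, between its old partner and its new one? C5-H5 runs from 1.08 Å at the start to 1.31 Å in the transition state. H5-O2 runs from 1.32 Å in the transition structure to 0.98 Å at the end. What path does it take between them? The angle C5-H5-O2 measures 168° at the saddle. How does the pivalate hold on to the metal meanwhile? At the start Rh1-O3 is 2.06 Å, at the saddle point 2.11 Å, at the end 2.17 Å. What angles frame C5 on the metal? At the transition state the angle O3-Rh1-C5 comes to 97°. At the saddle point the angle N6-Rh1-C5 is 79°, at the end 79°.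

The energies remain. OrbMol v2 imitates ωB97M-V/def2-TZVPD, and a small network trained at that level on like steps corrected the electronic energies. Electronic energies include no zero-point energy, while a hydrogen moves in this step. Gas-phase electronic energy is meant, counted from the starting form. The path crosses a saddle point 11.9 kcal/mol above the start. One starting conformer lies behind the barrier. The step ends 4.6 kcal/mol below its start, and the product faces a return barrier of 16.5 kcal/mol.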